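`CC(C)[C:2]#[N+:5][O-:6].N#C[C:8]#[C:9]C#N`

We have two bonds to make, C2-C8 and O6-C9, and the step on the board is `CC(C)[C:2]#[N+:5][O-:6].N#C[C:8]#[C:9]C#N>>CC(C)[c:2]1[n:5][o:6][c:9](C#N)[c:8]1C#N`. The isopropyl group stands on C2, and a cyano group stands on each of C8 and C9. Closing the two new bonds joins C2, N5, O6, C9 and C8 in a ring of five atoms.

As drawn, from left to right, this step is a 1,3-dipolar cycloaddition of a nitrile oxide to an alkyne.

Now let us put our questions on the board. How high is the barrier of this step? Which quantity do we mean when we say "barrier"? And how does that number respond when we change the kind of energy, the method or the surroundings?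

To begin, we need a convention: the level is ωB97M-V/def2-TZVP//B3LYP-D3(BJ)/def2-SVP in the gas phase, the energies are given in electronic energy and a barrier is counted from the separated molecules, unless something else is named. On that footing, the step has a barrier of 8.1 kcal/mol at ωB97M-V/def2-TZVP//B3LYP-D3(BJ)/def2-SVP in the gas phase, in electronic energy, above the separated molecules.

Let us go through the kinds of energy one at a time. Zero-point energy is the vibrational energy that a molecule retains even in its lowest vibrational state. With that term included, we read a barrier of 8.6 kcal/mol at ωB97M-V/def2-TZVP//B3LYP-D3(BJ)/def2-SVP in the gas phase, in electronic energy with zero-point energy, above the separated molecules. Enthalpy is next, and there the calculation finds a barrier of 8.1 kcal/mol at ωB97M-V/def2-TZVP//B3LYP-D3(BJ)/def2-SVP in the gas phase, in enthalpy, above the separated molecules.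

Free energy brings us to a barrier of 19.6 kcal/mol at ωB97M-V/def2-TZVP//B3LYP-D3(BJ)/def2-SVP in the gas phase, in free energy (harmonic, 1 atm), above the separated molecules. Seen as a shift, the barrier, counted from the separated molecules, rises by 11.5 kcal/mol when free energy (harmonic, 1 atm) takes the place of electronic energy at B3LYP-D3(BJ)/def2-SVP in the gas phase. Now we change the treatment of the low modes, which leads to a barrier of 20.1 kcal/mol at ωB97M-V/def2-TZVP//B3LYP-D3(BJ)/def2-SVP in the gas phase, in free energy (low modes after Grimme, 1 atm), above the separated molecules. Then we change the standard state, and the board carries a barrier of 17.8 kcal/mol at ωB97M-V/def2-TZVP//B3LYP-D3(BJ)/def2-SVP in the gas phase, in free energy (harmonic, 1 M), above the separated molecules. Both changes at once give a barrier of 18.2 kcal/mol at ωB97M-V/def2-TZVP//B3LYP-D3(BJ)/def2-SVP in the gas phase, in free energy (low modes after Grimme, 1 M), above the separated molecules.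

Back to electronic energy, and on to the method. Keeping the structures of the saddle point and of the minima on both sides as B3LYP-D3(BJ)/def2-SVP gave them, the barrier in electronic energy above the separated molecules in the gas phase is 5.3 kcal/mol at B3LYP-D3(BJ)/def2-SVP, 10.7 kcal/mol at B3LYP/6-31G(d), 3.7 kcal/mol at B3LYP-D3(BJ)/6-31G(d), 8.4 kcal/mol at ωB97X-D/def2-SVP and 8.1 kcal/mol at ωB97M-V/def2-TZVP.

Each of these entries can also be read as a shift. To start, set against B3LYP-D3(BJ)/def2-SVP, B3LYP/6-31G(d)//B3LYP-D3(BJ)/def2-SVP raises the barrier, counted from the separated molecules, by 5.4 kcal/mol; both barriers are in electronic energy in the gas phase. Next, set against B3LYP-D3(BJ)/def2-SVP, B3LYP-D3(BJ)/6-31G(d)//B3LYP-D3(BJ)/def2-SVP lowers the barrier, counted from the separated molecules, by 1.6 kcal/mol; both barriers are in electronic energy in the gas phase. Then, set against B3LYP-D3(BJ)/def2-SVP, ωB97X-D/def2-SVP//B3LYP-D3(BJ)/def2-SVP raises the barrier, counted from the separated molecules, by 3.1 kcal/mol; both barriers are in electronic energy in the gas phase.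

What happens once a continuum surrounds the molecules? We start with going from the gas phase to a conductor-like polarizable continuum model of toluene at B3LYP-D3(BJ)/def2-SVP, in electronic energy, moves the barrier, counted from the separated molecules, by 0.5 kcal/mol: the two values count as about the same, which is one case. Then, going from the gas phase to the SMD (solvation model based on density) continuum model of toluene at B3LYP-D3(BJ)/def2-SVP, in electronic energy, raises the barrier, counted from the separated molecules, by 1.5 kcal/mol. Turning to the other solvent, going from the gas phase to a conductor-like polarizable continuum model of acetonitrile at B3LYP-D3(BJ)/def2-SVP, in electronic energy, raises the barrier, counted from the separated molecules, by 1.1 kcal/mol. Finally, going from the gas phase to the SMD (solvation model based on density) continuum model of acetonitrile at B3LYP-D3(BJ)/def2-SVP, in electronic energy, moves the barrier, counted from the separated molecules, by 1.0 kcal/mol: the two values count as about the same.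

Where does the step lead?

We find a -68.4 kcal/mol reaction energy at B3LYP-D3(BJ)/def2-SVP in the gas phase, in electronic energy, between the minima at the two ends of the path.

The path has a -78.1 kcal/mol reaction energy at ωB97M-V/def2-TZVP//B3LYP-D3(BJ)/def2-SVP in the gas phase, in electronic energy, between the minima at the two ends of the path.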